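Student: Given only the open chain `CC(/C=N/O)=C\N` and the ring `CC1=CN(O)C1N`, how high a barrier and what kind of transition state would somebody guess, and how do those guesses compare with the calculation?

Tutor: Let us begin with somebody who saw the structures and no number. The forecaster thought at once of a ring closure in which the two ends of a conjugated chain of four atoms are joined. That chain can be read from the labelled reaction, `C[C:7](/[CH:2]=[N:9]/O)=[CH:4]\N>>C[C:7]1=[CH:2][N:9](O)[CH:4]1N`. It runs from C4 through C7 and C2 to N9. C4 carries the amino group, N9 carries the hydroxyl group, and C7 carries the methyl group. The drawn structures show that C4-N9 forms, that C7-C4 drops to a single bond, that C7-C2 rises to a double bond and that C2-N9 drops to a single bond. Nothing breaks, and the ring that closes has four atoms.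

On the barrier, the forecaster reasoned that closing a small ring from an open conjugated chain should be costly. The forecaster argued that the amino group on one end and the lone pair of the nitrogen on the other could polarize the new bond, so that the cost should be moderated. The methyl group was expected to change next to nothing. On the look of the saddle point, the forecaster reasoned that the ring should lie above the chain in energy, so that the transition state should be late. The forecaster therefore expected the two ends to stand close to each other there, and it guessed a contracted distance between them.

Now to the calculation, geometry before energy. The reacting atoms form a ring of four atoms at the saddle point, and the calculation gives C4-N9 at 1.96 Å at the transition state, beside C4-N9 at 1.55 Å at the product end of the path. The vibrational analysis gives a single imaginary frequency of 277i cm-1. A word on definitions: the bond orders are of Wiberg's kind, in the IAO basis and the charges are IAO charges. By that measure the calculation gives C4-N9 with a bond order of 0.52 at the transition state, and C4-N9 has covered 55% of the way to its product bond order. The other ring bonds appear as C7-C4 with a bond order of 1.13, C7-C2 with a bond order of 1.57 and C2-N9 with a bond order of 1.30. As for the course of events, along the path the bonds change in one stage.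

For the energies a convention is needed: energies are given in electronic energy at B3LYP-D3(BJ)/def2-SVP in the gas phase, unless something else is named, and a barrier is counted from the minimum at the reactant end of the path. The calculation gives a barrier of 33.9 kcal/mol in electronic energy above the minimum at the reactant end of the path at B3LYP-D3(BJ)/def2-SVP in the gas phase. For the closure as a whole it gives a reaction energy of 26.0 kcal/mol in electronic energy between the minima at the two ends of the path at B3LYP-D3(BJ)/def2-SVP in the gas phase.

That leaves the verdicts, guess by guess. On the distance between the ends, the blind forecast of 1.95 Å for C4-N9 at the transition state came out 0.01 Å too short, which counts as a hit. On the energy, the blind forecast of 38.0 kcal/mol for the barrier in electronic energy above the minimum at the reactant end of the path at B3LYP-D3(BJ)/def2-SVP in the gas phase came out 4.1 kcal/mol too high. On the place of the saddle point along the path, the blind forecast that the transition state would be late does not hold: the saddle point is central.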